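Notes to self on the carbon monoxide insertion, `[C-:3]#[O+:6].[H]/N=C\[C:4](=O)[N:8](C)C>>[H]/N=C\[C:4](=O)[C:3](=[O:6])[N:8](C)C`.

Start with what sits where. In `[H]/N=C\[C:4](=O)[N:8](C)C`, C4 is an amide carbonyl carbon: it carries its own oxygen, the dimethylamino nitrogen N8, and on the other side the imine carbon with its N-H group. N8 bears two methyl groups. The partner `[C-:3]#[O+:6]` is only C3 and O6, drawn with a triple bond and formal charges, minus on C3 and plus on O6.

In the product `[H]/N=C\[C:4](=O)[C:3](=[O:6])[N:8](C)C`, C3 stands between C4 and N8. Reading the drawings: C4-C3 forms, N8-C3 forms, and N8-C4 breaks. C3 ends up as a new amide carbonyl next to the old carbonyl at C4, which is now a ketone flanked by the imine carbon. The imine end and the methyl groups are drawn unchanged.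

At the saddle point C3, C4 and N8 make a three-membered ring of reacting atoms. O6 hangs on C3 outside that ring.

Convention for everything below: the level is B3LYP-D3(BJ)/def2-SVP in the gas phase and the energies are given in electronic energy, unless something else is named; a barrier is counted from the separated molecules. The saddle point and the minima on both sides were optimised at this level; the other levels are single points on those geometries.

Questions to keep open. How high is the barrier at the geometry's own level? What does it come to with the dispersion term left out? What do the two levels with the triple-zeta basis give?

The geometry's own level yields a barrier of 52.6 kcal/mol in electronic energy above the separated molecules at B3LYP-D3(BJ)/def2-SVP in the gas phase. With the dispersion term left out comes a barrier of 56.4 kcal/mol in electronic energy above the separated molecules at B3LYP/def2-SVP//B3LYP-D3(BJ)/def2-SVP in the gas phase. Next in line is a barrier of 59.2 kcal/mol in electronic energy above the separated molecules at M06-2X/def2-TZVP//B3LYP-D3(BJ)/def2-SVP in the gas phase. The last level of the set has a barrier of 59.7 kcal/mol in electronic energy above the separated molecules at ωB97M-V/def2-TZVP//B3LYP-D3(BJ)/def2-SVP in the gas phase.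

Now the shifts, in the same order. For the dispersion term, at B3LYP-D3(BJ)/def2-SVP, in electronic energy, the D3(BJ) dispersion term lowers the barrier, counted from the separated molecules, by 3.8 kcal/mol. For the next level, set against B3LYP-D3(BJ)/def2-SVP, M06-2X/def2-TZVP//B3LYP-D3(BJ)/def2-SVP raises the barrier, counted from the separated molecules, by 6.6 kcal/mol, both in electronic energy in the gas phase. And for the last one, set against B3LYP-D3(BJ)/def2-SVP, ωB97M-V/def2-TZVP//B3LYP-D3(BJ)/def2-SVP raises the barrier, counted from the separated molecules, by 7.1 kcal/mol, both in electronic energy in the gas phase.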